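Two bonds have to be made in `Br[C:8]([CH:7]=[CH2:4])=[CH2:3].CCOC[CH:9]=[O:5]>>CCOC[C@@H:9]1[CH2:4][CH:7]=[C:8](Br)[CH2:3][O:5]1`: C4-C9 closes one side of the new ring and C3-O5 closes the other. Around them the drawing shifts its double bonds: C9-O5 drops to a single bond, C4-C7 drops to a single bond, C8-C3 drops to a single bond, and C7-C8 rises to a double bond. The bromine stays on C8, the ethoxymethyl chain stays on C9, and the product is a ring of six atoms that holds O5.

The step drawn here, read from left to right, is a hetero-Diels-Alder reaction of a diene with a heterodienophile.

At the transition state the reacting atoms form a ring of six atoms, and the path is the exo one. Anyone planning this reaction wants one number: how high is the pass between the two starting materials and the ring? And which of the figures a calculation can offer for that single saddle point is the one to call the barrier?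

Unless something else is named, an energy here is an electronic energy at ωB97M-V/def2-TZVP on geometries from B3LYP-D3(BJ)/def2-SVP in the gas phase and a barrier is counted from the separated molecules. The bare figure is a barrier that comes to 28.0 kcal/mol in electronic energy above the separated molecules at ωB97M-V/def2-TZVP//B3LYP-D3(BJ)/def2-SVP in the gas phase. What happens to it once the molecules are allowed to vibrate? With zero-point energy counted in, we have a barrier that comes to 30.5 kcal/mol in electronic energy with zero-point energy above the separated molecules at ωB97M-V/def2-TZVP//B3LYP-D3(BJ)/def2-SVP in the gas phase.

The enthalpy of activation is the heat that has to go in, at constant pressure, to carry the separated molecules up to the saddle point. Here the calculation arrives at a barrier that comes to 29.4 kcal/mol in enthalpy above the separated molecules at ωB97M-V/def2-TZVP//B3LYP-D3(BJ)/def2-SVP in the gas phase.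

Keeping the plain harmonic treatment, the calculation reaches a barrier that comes to 43.7 kcal/mol in free energy (harmonic, 1 atm) above the separated molecules at ωB97M-V/def2-TZVP//B3LYP-D3(BJ)/def2-SVP in the gas phase. Handling the low modes after Grimme, it stands at a barrier that comes to 44.6 kcal/mol in free energy (low modes after Grimme, 1 atm) above the separated molecules at ωB97M-V/def2-TZVP//B3LYP-D3(BJ)/def2-SVP in the gas phase.

Now the standard state. Going over to the other standard state with the harmonic treatment, the barrier is a barrier that comes to 41.8 kcal/mol in free energy (harmonic, 1 M) above the separated molecules at ωB97M-V/def2-TZVP//B3LYP-D3(BJ)/def2-SVP in the gas phase. The same move with the low modes after Grimme leaves a barrier that comes to 42.8 kcal/mol in free energy (low modes after Grimme, 1 M) above the separated molecules at ωB97M-V/def2-TZVP//B3LYP-D3(BJ)/def2-SVP in the gas phase.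

Where does the step lead once it is over the pass? The calculation ends it on a reaction energy that comes to -27.1 kcal/mol in electronic energy between the minima at the two ends of the path at ωB97M-V/def2-TZVP//B3LYP-D3(BJ)/def2-SVP in the gas phase. A second method returns a reaction energy that comes to -25.6 kcal/mol in electronic energy between the minima at the two ends of the path at B3LYP-D3(BJ)/def2-SVP in the gas phase.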